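`[H]/[N:3]=[C:4](\N)[C:5](=C)[C:9](C)=O`

Notes to self on the acyl shift. The bonds change in a ring of four atoms at the saddle point: N3, C4, C5 and C9. Reactant is `[H]/[N:3]=[C:4](\N)[C:5](=C)[C:9](C)=O`, product is `C=[C:5]=[C:4](N)[NH:3][C:9](C)=O`, and the whole step reads `[H]/[N:3]=[C:4](\N)[C:5](=C)[C:9](C)=O>>C=[C:5]=[C:4](N)[NH:3][C:9](C)=O`.

Reading the drawings: in the reactant the acetyl carbon C9 hangs on C5, and C5 also carries a terminal methylene group. C4 is joined to C5, holds an amino group, and is doubly bonded to the imine nitrogen N3, which carries one hydrogen. In the product C9 is attached to N3. So C9-N3 forms and C9-C5 breaks, all in the same step. C4-N3 drops to a single bond. C4-C5 rises to a double bond. C5 keeps its methylene double bond, so it ends up as the middle carbon of a cumulated pair of double bonds, and N3 becomes an amide nitrogen that still has its hydrogen.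

Bookkeeping on the energies: unless something else is named, an energy here is an electronic energy at B3LYP-D3(BJ)/def2-SVP in the gas phase, and a barrier is counted from the minimum at the reactant end of the path. The geometries (saddle point and both minima) come from B3LYP-D3(BJ)/def2-SVP, and the other levels are single points on them.

Questions for later use. How high is the climb for moving the acetyl group across this ring? What does the step cost from end to end? How much does each number move when the functional and basis set change?

For the climb the calculation gives a 46.3 kcal/mol barrier in electronic energy above the minimum at the reactant end of the path at B3LYP-D3(BJ)/def2-SVP in the gas phase. From end to end it gives a reaction energy of 12.3 kcal/mol in electronic energy between the minima at the two ends of the path at B3LYP-D3(BJ)/def2-SVP in the gas phase.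

Next functional: the calculation gives a 49.1 kcal/mol barrier in electronic energy above the minimum at the reactant end of the path at M06-2X/def2-TZVP//B3LYP-D3(BJ)/def2-SVP in the gas phase. As a shift, going from B3LYP-D3(BJ)/def2-SVP to M06-2X/def2-TZVP//B3LYP-D3(BJ)/def2-SVP, in electronic energy in the gas phase, raises the barrier, counted from the minimum at the reactant end of the path, by 2.7 kcal/mol. The end-to-end value there is a reaction energy of 12.0 kcal/mol in electronic energy between the minima at the two ends of the path at M06-2X/def2-TZVP//B3LYP-D3(BJ)/def2-SVP in the gas phase.

Third functional: the calculation gives a 48.7 kcal/mol barrier in electronic energy above the minimum at the reactant end of the path at ωB97M-V/def2-TZVP//B3LYP-D3(BJ)/def2-SVP in the gas phase. Here going from B3LYP-D3(BJ)/def2-SVP to ωB97M-V/def2-TZVP//B3LYP-D3(BJ)/def2-SVP, in electronic energy in the gas phase, raises the barrier, counted from the minimum at the reactant end of the path, by 2.4 kcal/mol. End to end, the calculation gives a reaction energy of 13.8 kcal/mol in electronic energy between the minima at the two ends of the path at ωB97M-V/def2-TZVP//B3LYP-D3(BJ)/def2-SVP in the gas phase.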